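`C/[CH:6]=[CH:4]/[CH:3]=[CH2:7].CO/[CH:1]=[CH:8]/[N+](=O)[O-]`

The two structures differ in one group: the substituent on C6 of the diene is a methyl group in `[CH2:7]=[CH:3]/[CH:4]=[CH:6]/C` and a trifluoromethyl group in `[CH2:7]=[CH:3]/[CH:4]=[CH:6]/C(F)(F)F`, and the partner in both reactions is `CO/[CH:1]=[CH:8]/[N+](=O)[O-]`. Two bonds form in this step, C6-C8 and C7-C1, while C1-C8, C3-C7 and C4-C6 drop to single bonds and C3-C4 rises to a double bond. The varied group therefore stands directly on an atom that takes up a new bond, and C7, at the other end of the diene, carries hydrogens alone. In each member the reacting atoms form a ring of six atoms at the transition state, with exo geometry.

What does the change do to the barrier? Does its mark at the transition state stay with the bond on C6, or does C7-C1 respond as well? Where does each reaction end?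

Energies come in here: energies are given in electronic energy at ωB97M-V/def2-TZVP//B3LYP-D3(BJ)/def2-SVP in the gas phase, unless something else is named, and a barrier is counted from the separated molecules. In the calculation, going from the methyl member to the trifluoromethyl member raises the barrier in electronic energy above the separated molecules at ωB97M-V/def2-TZVP//B3LYP-D3(BJ)/def2-SVP in the gas phase by 4.3 kcal/mol, from 20.7 kcal/mol to 25.0 kcal/mol.

The transition states come next, one bond at a time. The bond orders are of Wiberg's kind, in the IAO basis, at B3LYP-D3(BJ)/def2-SVP. C6 is the varied carbon, and C6-C8 is the bond to examine now. In the optimised structures, C6-C8 at the transition state of the methyl member, 2.48 Å, is longer than that bond at the transition state of the trifluoromethyl member, 2.28 Å. In terms of bond order, the share of its change in bond order that C6-C8 has made at the transition state of the trifluoromethyl member, 34%, is larger than that at the transition state of the methyl member, 25%.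

The other new bond is C7-C1, at the unsubstituted end of the diene. Here C7-C1 at the transition state of the methyl member, 1.98 Å, is shorter than that bond at the transition state of the trifluoromethyl member, 2.12 Å, and the share of its change in bond order that C7-C1 has made at the transition state of the methyl member, 51%, is larger than that at the transition state of the trifluoromethyl member, 42%.

Each member can also be read on its own, with its two new bonds side by side. For the methyl member, C6-C8 at the transition state of the methyl member, 2.48 Å, is longer than C7-C1, 1.98 Å, and C7-C1 is further along than C6-C8 at the transition state of the methyl member. For the trifluoromethyl member, C7-C1 at the transition state of the trifluoromethyl member, 2.12 Å, is shorter than C6-C8, 2.28 Å. On the position of the saddle point along the path, the transition state is early in both members.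

That leaves the end of the step, the six-membered ring of each product, where the reaction energy in electronic energy between the separate, relaxed molecules of the two sides at ωB97M-V/def2-TZVP//B3LYP-D3(BJ)/def2-SVP in the gas phase for the methyl member, -44.5 kcal/mol, and that for the trifluoromethyl member, -44.2 kcal/mol, are about the same.

The method used for the geometries yields barriers of its own, and there the barrier in electronic energy above the separated molecules at B3LYP-D3(BJ)/def2-SVP in the gas phase for the methyl member, 13.3 kcal/mol, is lower than that for the trifluoromethyl member, 17.1 kcal/mol.

How does the barrier go with the C6-C8 distance at the transition state?

In this pair the lower barrier in electronic energy above the separated molecules at ωB97M-V/def2-TZVP//B3LYP-D3(BJ)/def2-SVP in the gas phase goes with the longer C6-C8 distance at the transition state.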